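`C[C:8](C)=[S+:4][O-:5].c1csc([C:3]#[CH:1])c1`

Two bonds have to be made, C8-C3 and O5-C1, in the step drawn as `C[C:8](C)=[S+:4][O-:5].c1csc([C:3]#[CH:1])c1>>C[C:8]1(C)[S:4][O:5][CH:1]=[C:3]1c1cccs1`. On the left, C8 carries two methyl groups and stands in a double bond to S4; S4 bears a formal positive charge and is bonded to O5, which bears a formal negative charge. The partner is a terminal alkyne: C3 carries the thiophene ring, C1 carries the hydrogen, and a triple bond joins the two. Read off the labels, the new connections pair C3, the carbon with the ring, with C8, the carbon with the methyl groups, and they pair C1, the carbon with the hydrogen, with O5. No bond is drawn as breaking outright, yet two bonds change as drawn: C8-S4 drops to a single bond, and C3-C1 goes from triple to double. On the right, C8, S4, O5, C1 and C3 make a ring of five atoms, with C8 now bonded to its two methyl groups, to S4 and to C3, and with S4 bonded to C8 and O5 alone. The formal charges of S4 and O5 are gone there, and the thiophene ring is drawn alike on both sides. The step drawn here, read from left to right, is a 1,3-dipolar cycloaddition of a sulfine (a thiocarbonyl oxide) to an alkyne.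

Three things are open: where the transition state lies, how high it stands, and how far the forming bonds have changed there. For the energies, what follows is electronic energy at B3LYP-D3(BJ)/def2-SVP in the gas phase wherever nothing else is named, with each barrier counted from the complex of the two partners. For the forming bonds, by bond order is meant the Wiberg bond order in the IAO basis. The atom pairs to watch are C8 with C3 and O5 with C1: 1% into the stretch of the path in which the bonds change, the electronic energy at B3LYP-D3(BJ)/def2-SVP in the gas phase stands at 10.3 kcal/mol above the complex of the two partners; C8-C3 is 2.86 Å long (bond order 0.04), O5-C1 is 2.34 Å long (0.09). Where does the transition state lie? The transition state lies at 35% of the stretch of the path in which the bonds change. How high is that saddle point? The climb comes out as a 21.2 kcal/mol barrier in electronic energy above the complex of the two partners at B3LYP-D3(BJ)/def2-SVP in the gas phase. Beside it stands a 30.6 kcal/mol barrier in electronic energy above the complex of the two partners at ωB97M-V/def2-TZVP//B3LYP-D3(BJ)/def2-SVP in the gas phase. How far have the forming bonds changed at the transition state? The two forming bonds have made 32% of their change in bond order at the transition state, on average: by that measure (under 40% early, over 60% late) it is early; where it lies on the way, in per cent of the stretch, is another measure. Along the path the bonds change in one stage.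

Then the bonds C8-C3 and O5-C1 are the ones to read again: 97% into the stretch of the path in which the bonds change, the electronic energy at B3LYP-D3(BJ)/def2-SVP in the gas phase stands at 31.7 kcal/mol below the complex of the two partners; C8-C3 is 1.69 Å long (bond order 0.89), O5-C1 is 1.37 Å long (1.07). The point at 97% of that stretch is not the path's end: its energy stands 17.1 kcal/mol above the minimum at the product end of the path. The step has a reaction energy of -48.8 kcal/mol in electronic energy between the minima at the two ends of the path at B3LYP-D3(BJ)/def2-SVP in the gas phase. Oxidised sulfur needs a larger basis than def2-SVP. With the geometries unchanged, a better level, ωB97M-V/def2-TZVP, gives this step a reaction energy of -40.4 kcal/mol.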